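Start with what you can read off the drawing: `CC(C)(C)[N:8]=[N+:2]=[N-:5].N#CC[CH:6]=[CH2:7]>>CC(C)(C)[N:8]1[N:2]=[N:5][C@@H:6](CC#N)[CH2:7]1`. A tert-butyl group sits on N8, at one end of the azide. A cyanomethyl group sits on C6 of the alkene, and C7 is a bare methylene end. Which bonds must form? N8-C7 and N5-C6 form, and they close a five-membered ring. The step drawn here, read from left to right, is a 1,3-dipolar cycloaddition of an azide to an alkene.

What might you forecast from those structures alone? The forecaster reasoned that the nitrile of the cyanomethyl group stood too remote from the double bond to polarise it. The forecaster judged that both partners were electronically ordinary. The tert-butyl group should add a small increment at the transition state. The forecaster expected an ordinary barrier from such a pair. For the reaction energy, the forecaster reasoned that two pi bonds would be traded for two sigma bonds and a ring. It expected bare electronic energies to make the step look more downhill than free energies would.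

Time for energies: unless something else is named, barriers are counted from the separated molecules and given in electronic energy, in the gas phase, at ωB97M-V/def2-TZVP//B3LYP-D3(BJ)/def2-SVP. How high is the saddle point? The calculation gives a barrier of 17.5 kcal/mol at ωB97M-V/def2-TZVP//B3LYP-D3(BJ)/def2-SVP in the gas phase, in electronic energy, above the separated molecules. As for the height of that saddle point, the blind forecast of 23.0 kcal/mol for the barrier in electronic energy above the separated molecules at ωB97M-V/def2-TZVP//B3LYP-D3(BJ)/def2-SVP in the gas phase proved 5.5 kcal/mol too high.

You can quote that one saddle point in several ways. Walk from one kind of energy to the next. With zero-point energy you arrive at a barrier of 18.9 kcal/mol at ωB97M-V/def2-TZVP//B3LYP-D3(BJ)/def2-SVP in the gas phase, in electronic energy with zero-point energy, above the separated molecules. Enthalpy comes next, with a barrier of 18.2 kcal/mol at ωB97M-V/def2-TZVP//B3LYP-D3(BJ)/def2-SVP in the gas phase, in enthalpy, above the separated molecules.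

The free energy of activation is the difference in free energy between the transition state and the reactants, the quantity that fixes a rate constant. What does it come to here? You get a barrier of 31.7 kcal/mol at ωB97M-V/def2-TZVP//B3LYP-D3(BJ)/def2-SVP in the gas phase, in free energy (harmonic, 1 atm), above the separated molecules. Treat the low modes after Grimme and you have a barrier of 32.5 kcal/mol at ωB97M-V/def2-TZVP//B3LYP-D3(BJ)/def2-SVP in the gas phase, in free energy (low modes after Grimme, 1 atm), above the separated molecules. Now turn to the standard state, where the harmonic route arrives at a barrier of 29.8 kcal/mol at ωB97M-V/def2-TZVP//B3LYP-D3(BJ)/def2-SVP in the gas phase, in free energy (harmonic, 1 M), above the separated molecules. The route with Grimme's low modes ends at a barrier of 30.6 kcal/mol at ωB97M-V/def2-TZVP//B3LYP-D3(BJ)/def2-SVP in the gas phase, in free energy (low modes after Grimme, 1 M), above the separated molecules.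

What if you keep the geometries and swap the method? One set of structures, the saddle point and the minima on both sides as optimised at B3LYP-D3(BJ)/def2-SVP, gives a barrier in electronic energy above the separated molecules in the gas phase of 11.2 kcal/mol at B3LYP-D3(BJ)/def2-SVP, 10.1 kcal/mol at B3LYP-D3(BJ)/6-31G(d), 19.9 kcal/mol at M06-2X/def2-TZVP and 17.5 kcal/mol at ωB97M-V/def2-TZVP. Take the two shifts one at a time. Set against B3LYP-D3(BJ)/def2-SVP, B3LYP-D3(BJ)/6-31G(d)//B3LYP-D3(BJ)/def2-SVP lowers the barrier, counted from the separated molecules, by 1.1 kcal/mol; both barriers are in electronic energy in the gas phase. Next, set against B3LYP-D3(BJ)/def2-SVP, M06-2X/def2-TZVP//B3LYP-D3(BJ)/def2-SVP raises the barrier, counted from the separated molecules, by 8.7 kcal/mol; both barriers are in electronic energy in the gas phase.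

And a continuum around the molecules? Going from the gas phase to a conductor-like polarizable continuum model of acetonitrile at B3LYP-D3(BJ)/def2-SVP, in electronic energy, raises the barrier, counted from the separated molecules, by 2.7 kcal/mol, and going from the gas phase to the SMD (solvation model based on density) continuum model of acetonitrile at B3LYP-D3(BJ)/def2-SVP, in electronic energy, raises the barrier, counted from the separated molecules, by 1.5 kcal/mol. For the second solvent, going from the gas phase to a conductor-like polarizable continuum model of toluene at B3LYP-D3(BJ)/def2-SVP, in electronic energy, raises the barrier, counted from the separated molecules, by 1.5 kcal/mol, and going from the gas phase to the SMD (solvation model based on density) continuum model of toluene at B3LYP-D3(BJ)/def2-SVP, in electronic energy, moves the barrier, counted from the separated molecules, by 0.2 kcal/mol: the two values count as about the same.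

Where does the step lead? The path ends with a reaction energy of -20.8 kcal/mol at B3LYP-D3(BJ)/def2-SVP in the gas phase, in electronic energy, between the minima at the two ends of the path. Its second value is a reaction energy of -25.5 kcal/mol at ωB97M-V/def2-TZVP//B3LYP-D3(BJ)/def2-SVP in the gas phase, in electronic energy, between the minima at the two ends of the path. The separated molecules yield a reaction energy of -30.6 kcal/mol at ωB97M-V/def2-TZVP//B3LYP-D3(BJ)/def2-SVP in the gas phase, in electronic energy, between the separate, relaxed molecules of the two sides. The blind forecast of -30.0 kcal/mol for the reaction energy in electronic energy between the separate, relaxed molecules of the two sides at ωB97M-V/def2-TZVP//B3LYP-D3(BJ)/def2-SVP in the gas phase proved 0.6 kcal/mol too high, which counts as a hit.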